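The bonds to be made and the double bonds to be given up carry their atom labels in `C[CH:8]=[O:5].C[C:7](N)=[CH2:6]>>C[C@@H:8]1[O:5][CH2:6][C@:7]1(C)N`. Sorted by what happens to the bonds, this step stands with steps that start from two molecules, from a public data set, recomputed at one level, in which likewise a carbon-carbon bond forms, a carbon-oxygen bond forms, a carbon-carbon double bond becomes a single bond and a carbon-oxygen double bond becomes a single bond. The sorting looks at the changing bonds and at which of them share an atom, at nothing beyond in the molecules; the members hold up to 10 non-hydrogen atoms. `C[CH:8]=[O:5]` is acetaldehyde: C8 carries a methyl group and a hydrogen and is double-bonded to O5. `C[C:7](N)=[CH2:6]` is an enamine: C7 carries a methyl group and an amino group and is double-bonded to C6, a methylene end. The new bond C7-C8 joins the carbonyl carbon of the aldehyde to the carbon that bears the amino group. The new bond C6-O5 joins the methylene end to the carbonyl oxygen. C7-C6 drops to a single bond, and C8-O5 drops to a single bond. At the saddle point the reacting atoms C6, C7, C8 and O5 form a ring of four atoms. The product is an oxetane, with O5 as the one oxygen of the ring. C7 is now a quaternary ring carbon bearing the methyl and amino groups, C8 a ring carbon bearing a methyl group and a hydrogen, and C6 a ring methylene. C7 and C8 are both stereocentres, each drawn with a defined configuration. The two barriers told here count from the separated molecules; in this class two molecules meet at the saddle point; all at B3LYP-D3(BJ)/def2-SVP in the gas phase, the geometries and harmonic frequencies too. At absolute zero the vibrations still hold energy, the zero-point energy; its change up to the saddle point corrects the electronic barrier. This step's barrier: 65.9 kcal/mol in electronic energy, 66.7 kcal/mol with zero-point energy; the correction is +0.8 kcal/mol. In the 181 steps counted for this class the median correction is +1.0 kcal/mol, four in five from +0.1 kcal/mol to +2.0 kcal/mol; this step's correction lies inside that range. A margin of 1.0 kcal/mol around the electronic barrier plus 1.0 kcal/mol took in at least four in five of these steps: keep it for a further step. Tried on this step: 65.9 kcal/mol and 1.0 kcal/mol add up to 66.9 kcal/mol; the calculation gives 66.7 kcal/mol: 0.2 kcal/mol off, inside the margin.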